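Which atoms make up the ring in which the bonds change, and what has to be known before a barrier for this step can be quoted at all? The starting point is the reaction as drawn: `CC(=O)/[CH:5]=[CH:2]/[CH:8]=[CH2:7].CC(=O)OC[CH:1]=[O:3]>>CC(=O)OC[C@@H:1]1[C@@H:5](C(C)=O)[CH:2]=[CH:8][CH2:7][O:3]1`. The step drawn here, read from left to right, is a hetero-Diels-Alder reaction of a diene with a heterodienophile.

At the saddle point the reacting atoms C1, C5, C2, C8, C7 and O3 form a ring of six atoms, and the transition state is exo. C1 carries the acetoxymethyl group and C5 the non-reacting carbonyl group. Two bonds form, C5-C1 and C7-O3. In the drawn structures, C1-O3 drops to a single bond, C5-C2 drops to a single bond, C8-C7 drops to a single bond, and C2-C8 rises to a double bond.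

A barrier is always a barrier at some level, so the first thing to ask of this one is which level. The saddle point and the minima on both sides were optimised at B3LYP-D3(BJ)/def2-SVP, and each other level is a single point on those geometries. What does going to M06-2X/6-31G(d) do to the barrier? What does going to ωB97X-D/def2-SVP do? How high is the barrier at each of the three?

Here the level is B3LYP-D3(BJ)/def2-SVP in the gas phase, energies are told in electronic energy and a barrier is measured from the separated molecules, save where something else is named. The sceptic's first check is the step to M06-2X/6-31G(d): set against B3LYP-D3(BJ)/def2-SVP, M06-2X/6-31G(d)//B3LYP-D3(BJ)/def2-SVP raises the barrier, counted from the separated molecules, by 2.1 kcal/mol; both barriers are in electronic energy in the gas phase. The second check is the step to ωB97X-D/def2-SVP: set against B3LYP-D3(BJ)/def2-SVP, ωB97X-D/def2-SVP//B3LYP-D3(BJ)/def2-SVP raises the barrier, counted from the separated molecules, by 4.2 kcal/mol; both barriers are in electronic energy in the gas phase.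

Those are differences, and the barriers themselves are still to be named. In the calculation, on the geometries optimised at B3LYP-D3(BJ)/def2-SVP, the saddle point's and those of the minima on both sides, the barrier in electronic energy above the separated molecules in the gas phase comes to 16.7 kcal/mol at B3LYP-D3(BJ)/def2-SVP, 18.8 kcal/mol at M06-2X/6-31G(d) and 20.9 kcal/mol at ωB97X-D/def2-SVP.

The two ends of the step pose a separate question: how much energy lies between the relaxed molecules on the left and the relaxed product on the right? The optimising level itself yields a reaction energy that comes to -25.6 kcal/mol between the separate, relaxed molecules of the two sides, in electronic energy at B3LYP-D3(BJ)/def2-SVP in the gas phase. The first of the single-point levels brings a reaction energy that comes to -32.5 kcal/mol between the separate, relaxed molecules of the two sides, in electronic energy at M06-2X/6-31G(d)//B3LYP-D3(BJ)/def2-SVP in the gas phase. The second brings a reaction energy that comes to -31.6 kcal/mol between the separate, relaxed molecules of the two sides, in electronic energy at ωB97X-D/def2-SVP//B3LYP-D3(BJ)/def2-SVP in the gas phase.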